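What sits around the atoms that react in this bicyclic compound, and which bonds are gone and which are new once it has given up ethene?

Start from the drawing of the step, `N#C[C:8]1=[C:6](C#N)[C@@:7]2(c3ncco3)[CH:5]=[CH:2][C@@H:11]1[CH2:4][CH2:9]2>>N#C[c:8]1[c:6](C#N)[c:7](-c2ncco2)[cH:5][cH:2][cH:11]1.[CH2:4]=[CH2:9]`.

As drawn, from left to right, this step is a retro-Diels-Alder loss of an alkene from a bicyclooctadiene to an arene.

The two bonds that break end at C7 and C11. C7 carries an oxazole ring, joined through the carbon between that ring's nitrogen and oxygen, and C11 carries one hydrogen. These two carbons are the bridgeheads of the frame, linked by three bridges of two carbons each. One bridge runs from C7 through C6 and C8 to C11: C6 and C8 each carry a cyano group, and a double bond joins them. Another runs from C7 through C5 and C2 to C11: C5 and C2 each carry one hydrogen and are also joined by a double bond. The third runs from C7 through C9 and C4 to C11: these are two methylene carbons linked by a single bond.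

On the product side, C7-C9 and C11-C4 are gone, and two bonds break in all. No new bond joins two atoms that were apart in the reactant. C9 and C4 make up the ethene molecule, in which C4-C9 rises to a double bond. The other product is a benzene ring built from C7, C6, C8, C11, C2 and C5. In it, the oxazole ring on C7 stands beside the two cyano groups on C6 and C8, and C11, C2 and C5 carry the ring's hydrogens.

A reaction energy is the difference between the separate, relaxed molecules of the two sides; the comparison is of electronic energies in the gas phase; both levels are run on one set of geometries, from B3LYP-D3(BJ)/def2-SVP. For this step the calculation gives a reaction energy of 0.0 kcal/mol at B3LYP-D3(BJ)/def2-SVP and of 5.3 kcal/mol at ωB97M-V/def2-TZVP; that is a shift of +5.3 kcal/mol. Within the class, over 149 counted steps, the same change of level shifts the reaction energy by +3.6 kcal/mol in the median, by +2.4 kcal/mol to +5.3 kcal/mol in eight of ten; this step, one of those counted, lies at the upper end of that span. As to a further step of the class, the class's rule gives its reaction energy at ωB97M-V/def2-TZVP as the one at B3LYP-D3(BJ)/def2-SVP plus 3.6 kcal/mol, with a margin of 1.7 kcal/mol, that span's farthest reach from its median; such a margin covers the move from one level to the other and says nothing of the error left at the second. On this step: 0.0 kcal/mol plus 3.6 kcal/mol gives 3.6 kcal/mol, where ωB97M-V/def2-TZVP gives 5.3 kcal/mol; 1.7 kcal/mol apart, inside the margin.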